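`[CH2:6]=[NH+:8][CH2-:7].CC(C)(C)[CH:9]=[CH2:1]>>CC(C)(C)[C@@H:9]1[CH2:7][NH:8][CH2:6][CH2:1]1`

`[CH2:6]=[NH+:8][CH2-:7].CC(=O)O[CH:9]=[CH2:1]>>CC(=O)O[C@H:9]1[CH2:7][NH:8][CH2:6][CH2:1]1`

The pair shown is made of two reactions of a single class: each time, from left to right as drawn, a 1,3-dipolar cycloaddition of an azomethine ylide to an alkene.

The one change between the two drawings is a group: tert-butyl in the tert-butyl member, acetoxy in the acetoxy member. On the left-hand side of each reaction stand two separate molecules. One is the same azomethine ylide in both, a chain of C6, N8 and C7 with a double bond between C6 and N8, a plus charge on N8 and a minus charge on C7. The other is an alkene with its double bond between C1 and C9. On the right-hand side stands one uncharged molecule, a five-membered ring of C9, C7, N8, C6 and C1. Two bonds form, C6-C1 and C7-C9. C6-N8 drops to a single bond, and so does C1-C9. The changed group sits directly on C9 on both sides: on an alkene carbon at the left, on a ring carbon bonded to C7 and C1 at the right. In the acetoxy member its oxygen is the atom bonded to C9.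

A difference of 1.0 kcal/mol or less is too close to call; above that, the lower reaction energy is the more negative or less positive one; at neither level is a structure relaxed again: reactants and products stand as optimised at B3LYP-D3(BJ)/def2-SVP; either member's reaction energy is a difference between the separate, relaxed molecules of the two sides: right-hand side less left-hand side; the four reaction energies are electronic energies, computed for the gas phase.

At B3LYP-D3(BJ)/def2-SVP the tert-butyl member shows a reaction energy of -65.5 kcal/mol, the acetoxy member one of -67.7 kcal/mol; the two differ by 2.2 kcal/mol, with the acetoxy member the lower.

For the reaction energy at ωB97M-V/def2-TZVP the calculation returns -72.1 kcal/mol for the tert-butyl member and -75.3 kcal/mol for the acetoxy member; the difference comes to 3.2 kcal/mol, and the lower value belongs to the acetoxy member.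

On paper, the acetoxy member's reaction forwards and the tert-butyl member's backwards add up to an exchange, whose energy is the acetoxy member's reaction energy less the tert-butyl member's.

The shifts from B3LYP-D3(BJ)/def2-SVP to ωB97M-V/def2-TZVP are -6.6 kcal/mol (the tert-butyl member) and -7.6 kcal/mol (the acetoxy member); that takes the difference from -2.2 kcal/mol to -3.2 kcal/mol: a change of 1.0 kcal/mol.

From 487 reactions of this class 603 pairs were formed and counted: 0.8 kcal/mol is the median size of a difference's change, 6.5 kcal/mol that of a reaction energy's shift; in eight pairs out of ten the change is 1.4 kcal/mol or less; a lower member is named at B3LYP-D3(BJ)/def2-SVP in 488 pairs; at ωB97M-V/def2-TZVP that member stays lower in 442, gives way in 2, and the call is too close in 44; this pair is one of the pairs counted for the class.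

For a pair of the class that was not counted, the difference at B3LYP-D3(BJ)/def2-SVP serves as the estimate at ωB97M-V/def2-TZVP, to within 1.4 kcal/mol eight times out of ten; of the 488 ranked pairs the ranking survives in 442; for a single reaction energy the median shift is 6.5 kcal/mol: at least twice a difference's 0.8 kcal/mol; agreement between the two settings is counted; the accuracy of either level is a separate matter.

The rule, applied to this pair, misses by 1.0 kcal/mol, within the 1.4 kcal/mol allowed; at B3LYP-D3(BJ)/def2-SVP as at ωB97M-V/def2-TZVP, the lower reaction energy belongs to the acetoxy member.

How often such an estimate holds was counted on some computed cases of the class; for further cases it may hold less often.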